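Let us take this case from the drawing, and let the numbers come in when you need them. The first structure is `[H]/N=C(\N)C(C)=C(C)C`, and beside it stands `[H][H]`. Read the amidine with its labels: `[H]/[N:1]=[C:8](\N)[C:5](C)=[C:4](C)[CH3:2]`. N1 is an imine nitrogen, doubly bonded to C8. C8 bears an amino group and is singly bonded to C5. C5 bears a methyl group and is doubly bonded to C4, and C4 bears two methyl groups, one of them C2. You have, then, a chain of four atoms, N1, C8, C5 and C4, with a double bond on either side and a single bond in the middle.

What does the opening step change? In step 1 C4-Ha and N1-Hb form and Ha-Hb breaks. The two atoms of the dihydrogen molecule, Ha and Hb, are placed on the two outer atoms of that chain. That gives one molecule, `CC(=C(N)N)C(C)C`, with labels `C[C:5]([CH:4](C)[CH3:2])=[C:8](N)[NH2:1]`. Read off it what has changed between the two sides of this step. C4 now bears Ha beside its two methyl groups, which makes it the middle carbon of an isopropyl group. N1 bears Hb and has become an amino nitrogen, and C8 has two amino groups. The double bonds have changed places as well: C8-N1 drops to a single bond, C8-C5 rises to a double bond, and C4-C5 drops to a single bond. Which atoms take part? At the saddle point the reacting atoms N1, C8, C5, C4, Ha and Hb form a ring of six atoms.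

How high is that saddle point? For that you need to know what kind of energy is meant. All energies here are electronic energies, without zero-point or thermal corrections, at B3LYP-D3/TZVP in the gas phase; a barrier counts from the side before its step, each molecule optimised on its own. The RGD1 data set reports no path followed from any of these saddle points at a DFT level: it tied each to its reaction by a trained classifier; the energies, at B3LYP-D3/TZVP, are the set's; the bond orders and charges, at B3LYP-D3(BJ)/def2-SVP on its geometries, are ours. The calculation finds a barrier of 35.0 kcal/mol for step 1. With it comes a reaction energy of -20.2 kcal/mol for step 1.

And what does the ring look like there? The optimised geometry has lengths of 1.71 Å for C4-Ha and 1.40 Å for N1-Hb and 0.95 Å for Ha-Hb at the saddle point of step 1. One word on terms: by bond order is meant the Wiberg bond order in the IAO basis, by charge the IAO charge, at B3LYP-D3(BJ)/def2-SVP on the data set's geometries. How far has each of the three bonds come? You find C4-Ha with a bond order of 0.29 at the saddle point of step 1, N1-Hb with a bond order of 0.40 and Ha-Hb with a bond order of 0.50. The chain of four atoms shows C8-N1 with a bond order of 1.44, C8-C5 with a bond order of 1.27 and C4-C5 with a bond order of 1.42.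

Before you turn to the second step, a word on the labels. One atom, one label, from the first structure to the last: that is our bookkeeping. Among like atoms of a molecule the calculations do not say which one carries a label on.

Now look at `C[C:5](=[C:8](N)[NH2:1])[CH:4](C)[CH3:2]` as a reactant. On one side of the double bond between C8 and C5 stands N1 with Hb; on the other side stands C4 with its methyl carbon C2. What changes? In step 2 C2-Hb forms and N1-Hb and C4-C2 break. The methyl group C2 takes up Hb and becomes a molecule of its own, methane, `C`, with labels `[CH4:2]`. What remains is `[H]/N=C(N)/C(C)=C\C`, with labels `[H]/[N:1]=[C:8](N)/[C:5](C)=[CH:4]\C`. Read it as drawn: N1 is an imine nitrogen with one hydrogen, C8 has one amino group, and C4 bears Ha and one methyl group. Between the two sides of this step C8-N1 rises to a double bond, C8-C5 drops to a single bond, and C4-C5 rises to a double bond. At the saddle point the reacting atoms Hb, N1, C8, C5, C4 and C2 form a ring of six atoms.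

How high this time? The computed figure is a barrier of 59.5 kcal/mol for step 2. Beside it stands a reaction energy of 3.5 kcal/mol for step 2. Seen from the product side there is a reverse barrier of 56.0 kcal/mol for step 2. In the ring you find lengths of 1.56 Å for C2-Hb and 1.18 Å for N1-Hb and 2.43 Å for C4-C2 at the saddle point of step 2. The three bonds that form or break stand as C2-Hb with a bond order of 0.32, N1-Hb with a bond order of 0.59 and C4-C2 with a bond order of 0.33. The carbon and nitrogen chain has C8-N1 with a bond order of 1.38, C8-C5 with a bond order of 1.26 and C4-C5 with a bond order of 1.47.

From the first structure to the last, by the labels: C4-Ha and C2-Hb are there at the end and were not at the start; Ha-Hb and C4-C2 were there at the start and are not at the end; N1-Hb forms and breaks again on the way.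

You have reached the last side. What do two entries laid end to end tell you? The numbers do not say that a molecule would take this road: the data set holds each step as an entry of its own, and the joining is ours: one entry's product is the next entry's reactant, and its energies in the two entries agree within 0.05 kcal/mol.

One group of numbers is about heights, and about the two directions out of the middle molecule. On the common scale you have the product of step 1 lying 20.2 kcal/mol below the starting molecules. The way on from the product of step 1, 59.5 kcal/mol to get over step 2's saddle point, is higher than the way back, 55.3 kcal/mol to get over step 1's. The saddle point of step 2, 39.3 kcal/mol above the starting molecules, is the highest point of this chain. The bookkeeping for that height: the saddle point of step 2 lies 39.3 kcal/mol above the starting molecules: the product of step 1 lies 20.2 kcal/mol below the starting molecules, and step 2's barrier of 59.5 kcal/mol comes on top of that.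

The other group is about the chain read as a whole. Step 2 has the largest barrier, 59.5 kcal/mol, which is also the largest rise to any later saddle point: judged by electronic energy, it is the slowest step of this chain. As for the two outer sides: this chain ends 16.7 kcal/mol below the starting molecules.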